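How close can somebody come to the barrier and the transition state of this reaction by looking only at the structures?

Let us begin with what the forecaster could see, and what not. It had the two structures, the bonds that change, the level of theory and the medium, and it had no number of the calculation. The reaction as drawn is `C/[N:2]=[N+:5](\C)[N-:6]C(=O)C(F)(F)F.Cl[C:3]#[CH:1]>>C[N:2]1[N:5](C)[N:6](C(=O)C(F)(F)F)[CH:1]=[C:3]1Cl`.

The step drawn here, read from left to right, is a 1,3-dipolar cycloaddition of an azimine to an alkyne.

Partner A is `C/[N:2]=[N+:5](\C)[N-:6]C(=O)C(F)(F)F`, which bears N2, N5 and N6, and partner B is `[CH:1]#[C:3]Cl`, which bears C1 and C3. Take your time with the drawing; everything below is read from it. In partner A three nitrogen atoms stand in a chain, with N2 bonded to N5 and N5 bonded to N6. N2 and N5 each carry a methyl group. N5 bears the formal positive charge, and N6 bears the formal negative charge and the trifluoroacetyl group. In partner B the triple bond joins C3, which carries chlorine, to C1, which carries hydrogen. Two bonds must form, N2-C3 and N6-C1, and they close a ring of five atoms in which C1 and C3 are joined by a double bond and N2-N5 has dropped from a double to a single bond.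

Now follow the reasoning from those structures. The forecaster reasoned that N6 would stay the anionic end of the chain in spite of the trifluoroacetyl group. It thought the chlorine would stabilise negative charge on C3 and leave C1 the electrophilic carbon. The forecaster concluded that N6-C1 would be the shorter bond at the transition state and that N2-C3 would be the longer. For the barrier the forecaster weighed two sides. It thought the nitrogen chain would bend easily into the shape the ring needs. It expected the drain of electron density from N6 and the loss of alkyne pi bonding to push the other way. It pictured both forming bonds still beyond bonding distance with the chain already bent. The forecaster concluded that the transition state would sit centrally on the path.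

Now set those expectations aside and take the calculation one thing at a time. It locates a saddle point with a single imaginary frequency of 377i cm-1, and the path has a single stage. Of the stretching of the two forming bonds in the imaginary mode, N2-C3 makes up 55%, and of the stretching of the two forming bonds in the imaginary mode, N6-C1 makes up 45%.

Next, the two new bonds, one at a time. The optimised structure has N2-C3 measuring 2.17 Å at the transition state. The forecast of 2.38 Å for N2-C3 was 0.21 Å too long. The other forming bond is N6-C1 measuring 2.18 Å. The forecast of 2.17 Å for N6-C1 was 0.01 Å too short, which counts as a hit. Side by side, N2-C3 at the transition state, 2.17 Å, and N6-C1, 2.18 Å, are about the same. Along the path N6-C1 and N2-C3 change together. The finished ring has N2-C3 measuring 1.40 Å at the product end of the path and N6-C1 measuring 1.43 Å.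

Now for the energy of all this, and a word on how it is counted: barriers are counted from the separated molecules; unless something else is named they are given in electronic energy, in the gas phase, at ωB97M-V/def2-TZVP//B3LYP-D3(BJ)/def2-SVP. Start with the frontier orbitals of the two molecules, where the gap from the HOMO of partner A to the LUMO of partner B at B3LYP-D3(BJ)/def2-SVP, 7.9 eV, is larger than the gap from the HOMO of partner B to the LUMO of partner A at B3LYP-D3(BJ)/def2-SVP, 5.2 eV. Next comes what each molecule must spend to reach the geometry of the saddle point. The electronic distortion energy of partner B at B3LYP-D3(BJ)/def2-SVP in the gas phase, 11.3 kcal/mol, is larger than that of partner A, 10.0 kcal/mol. Once bent, the two partners meet with an electronic interaction energy of -15.0 kcal/mol between the two distorted partners at the transition state at B3LYP-D3(BJ)/def2-SVP in the gas phase. The 10.0 kcal/mol of electronic energy to distort partner A, the 11.3 kcal/mol of electronic energy to distort partner B and the electronic interaction energy of -15.0 kcal/mol between them add up to the barrier of 6.3 kcal/mol in electronic energy above the separated molecules at B3LYP-D3(BJ)/def2-SVP in the gas phase. The climb itself comes out as a barrier in electronic energy above the separated molecules at ωB97M-V/def2-TZVP//B3LYP-D3(BJ)/def2-SVP in the gas phase that comes to 12.5 kcal/mol. The blind forecast of 14.0 kcal/mol for the barrier in electronic energy above the separated molecules at ωB97M-V/def2-TZVP//B3LYP-D3(BJ)/def2-SVP in the gas phase was 1.5 kcal/mol too high, which counts as a hit. The whole step has a reaction energy in electronic energy between the separate, relaxed molecules of the two sides at ωB97M-V/def2-TZVP//B3LYP-D3(BJ)/def2-SVP in the gas phase that comes to -66.9 kcal/mol.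

The last question needs a convention: charges are IAO charges and bond orders are Wiberg bond orders in the IAO basis, at B3LYP-D3(BJ)/def2-SVP. With that in hand, how far have the two forming bonds come? The bond order of N2-C3 at the transition state, 0.31, and that of N6-C1, 0.29, are about the same. N2-C3 has made 28% of its change in bond order at the transition state, and N6-C1 has made 29% of its change in bond order. On average the two forming bonds stand at 28% of their change in bond order. N6-C1 and N2-C3 are about equally far along at the transition state, with a synchronicity of 0.99 at the transition state. Inside the two partners the transition state has N2-N5 with a bond order of 1.36 at the transition state, N5-N6 with a bond order of 1.24 and C3-C1 with a bond order of 2.46. On the place of the transition state along the path, the blind forecast that the transition state would be central does not hold: this is an early transition state.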